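What is actually drawn? The step is `CC(=O)c1ccc[c:9](-[c:7]2[n:6][o:3][c:5](=O)[o:1]2)c1>>CC(=O)c1ccc[c:9]([N:6]=[C:7]=[O:1])c1.O=[C:5]=[O:3]`. C9 is a carbon of a benzene ring, and an acetyl group stands meta to it on that ring. C9 is joined to C7, and C7 belongs to a five-membered ring of C7, N6, O3, C5 and O1. The neighbours of C7 in that ring are N6 and O1. C5 lies between O1 and O3 and carries a carbonyl oxygen outside the ring.

What has to change? C9-N6 forms. C9-C7 breaks, N6-O3 breaks and C5-O1 breaks. C7-O1 rises to a double bond, and O3-C5 rises to a double bond. So the aryl group ends up on N6, while O3 leaves with C5 as carbon dioxide.

The step drawn here, read from left to right, is a loss of carbon dioxide from a dioxazolone to an isocyanate (the Lossen type).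

Two questions stay open. How high is the saddle point of this step, and how far does that figure differ from one level to the next? Neither can be asked of a bare number, so the origin of the structures comes next. The saddle point and the minima on both sides were optimised at B3LYP-D3(BJ)/def2-SVP in the gas phase, and every other level here is a single point on those structures.

Barriers are counted from the reactant at its lowest located minimum; unless something else is named they are given in electronic energy, in the gas phase, at B3LYP-D3(BJ)/def2-SVP.

How high, then, at the level of the geometry itself? The calculation finds a barrier in electronic energy above the reactant at its lowest located minimum at B3LYP-D3(BJ)/def2-SVP in the gas phase that comes to 42.3 kcal/mol. What is the balance of the whole step? It stands at a reaction energy of -41.3 kcal/mol in electronic energy between the separate, relaxed molecules of the two sides at B3LYP-D3(BJ)/def2-SVP in the gas phase.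

What becomes of these figures when the functional stays and the basis set is swapped? One such level yields a barrier in electronic energy above the reactant at its lowest located minimum at B3LYP-D3(BJ)/6-31G(d)//B3LYP-D3(BJ)/def2-SVP in the gas phase that comes to 41.3 kcal/mol. Its counterpart for the whole step is a reaction energy of -36.2 kcal/mol in electronic energy between the separate, relaxed molecules of the two sides at B3LYP-D3(BJ)/6-31G(d)//B3LYP-D3(BJ)/def2-SVP in the gas phase. A second such level yields a barrier in electronic energy above the reactant at its lowest located minimum at B3LYP-D3(BJ)/def2-TZVP//B3LYP-D3(BJ)/def2-SVP in the gas phase that comes to 37.9 kcal/mol. Set against B3LYP-D3(BJ)/def2-SVP, B3LYP-D3(BJ)/def2-TZVP//B3LYP-D3(BJ)/def2-SVP lowers the barrier, counted from the reactant at its lowest located minimum, by 4.4 kcal/mol, both in electronic energy in the gas phase. For the whole step this one has a reaction energy of -45.2 kcal/mol in electronic energy between the separate, relaxed molecules of the two sides at B3LYP-D3(BJ)/def2-TZVP//B3LYP-D3(BJ)/def2-SVP in the gas phase.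

What do the levels with another functional give? One of them arrives at a barrier in electronic energy above the reactant at its lowest located minimum at M06-2X/6-311+G(d,p)//B3LYP-D3(BJ)/def2-SVP in the gas phase that comes to 47.1 kcal/mol. Set against B3LYP-D3(BJ)/def2-SVP, M06-2X/6-311+G(d,p)//B3LYP-D3(BJ)/def2-SVP raises the barrier, counted from the reactant at its lowest located minimum, by 4.8 kcal/mol, both in electronic energy in the gas phase. The whole step there stands at a reaction energy of -41.9 kcal/mol in electronic energy between the separate, relaxed molecules of the two sides at M06-2X/6-311+G(d,p)//B3LYP-D3(BJ)/def2-SVP in the gas phase. Its partner with the same functional arrives at a barrier in electronic energy above the reactant at its lowest located minimum at M06-2X/def2-TZVP//B3LYP-D3(BJ)/def2-SVP in the gas phase that comes to 49.8 kcal/mol. Set against B3LYP-D3(BJ)/def2-SVP, M06-2X/def2-TZVP//B3LYP-D3(BJ)/def2-SVP raises the barrier, counted from the reactant at its lowest located minimum, by 7.4 kcal/mol, both in electronic energy in the gas phase. Across the whole step the calculation has a reaction energy of -39.8 kcal/mol in electronic energy between the separate, relaxed molecules of the two sides at M06-2X/def2-TZVP//B3LYP-D3(BJ)/def2-SVP in the gas phase.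

One level remains to be checked. The saddle point carries a barrier in electronic energy above the reactant at its lowest located minimum at ωB97M-V/def2-TZVP//B3LYP-D3(BJ)/def2-SVP in the gas phase that comes to 45.0 kcal/mol. Set against B3LYP-D3(BJ)/def2-SVP, ωB97M-V/def2-TZVP//B3LYP-D3(BJ)/def2-SVP raises the barrier, counted from the reactant at its lowest located minimum, by 2.7 kcal/mol, both in electronic energy in the gas phase. For the whole step, the final entry is a reaction energy of -38.2 kcal/mol in electronic energy between the separate, relaxed molecules of the two sides at ωB97M-V/def2-TZVP//B3LYP-D3(BJ)/def2-SVP in the gas phase.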